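In `[CH2:6]=[C:2](C)C(C)=O`, C2 bears a methyl group and an acetyl group, and C6 is a bare methylene end. In the azide `COC[N:7]=[N+:8]=[N-:4]`, the substituted nitrogen N7 carries a methoxymethyl group; in the azide `C[N:7]=[N+:8]=[N-:4]`, it carries a methyl group. N8 stands in the middle of each azide chain, and N4 at its free end. The reaction of the methoxymethyl member is drawn as `COC[N:7]=[N+:8]=[N-:4].CC(=O)[C:2](C)=[CH2:6]>>COC[N:7]1[N:8]=[N:4][CH2:6][C@:2]1(C)C(C)=O`. N7-C2 forms and N4-C6 forms, so a ring of five atoms closes, and C2-C6 and N7-N8 each drop to a single bond. The one change sits on N7, an atom that gains a bond, and the oxygen of the methoxymethyl group stands one carbon away from N7.

The forecaster reasoned that the pairing would rest mainly on donation from the azide into its partner. It reasoned that a poorer donor would face a higher barrier. The forecaster expected the oxygen to withdraw electron density from N7 and to weaken that donation. The forecaster expected a further unattractive contact between the methoxymethyl group and the methyl group on C2. The forecaster judged that none of these effects would be large, and that they would all point the same way. It concluded that the methyl member would have the lower barrier, and it guessed a figure for the gap.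

Unless something else is named, barriers are counted from the separated molecules and given in electronic energy, in the gas phase, at ωB97M-V/def2-TZVP//B3LYP-D3(BJ)/def2-SVP. On the direction of the gap, the blind forecast that the methyl member would have the lower barrier holds: the barrier in electronic energy above the separated molecules at ωB97M-V/def2-TZVP//B3LYP-D3(BJ)/def2-SVP in the gas phase for the methoxymethyl member, 18.1 kcal/mol, is higher than that for the methyl member, 17.0 kcal/mol. The blind forecast of 1.2 kcal/mol for the gap by which the methyl member would lie below the other, both barriers taken in electronic energy above the separated molecules at ωB97M-V/def2-TZVP//B3LYP-D3(BJ)/def2-SVP in the gas phase, came out 0.1 kcal/mol too large, which counts as a hit. Stated from one member to the other, the barrier in electronic energy above the separated molecules at ωB97M-V/def2-TZVP//B3LYP-D3(BJ)/def2-SVP in the gas phase of the methoxymethyl member lies 1.1 kcal/mol above that of the methyl member.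

By bond order is meant the Wiberg bond order in the IAO basis, at B3LYP-D3(BJ)/def2-SVP. The group stands on N7, and the bonds to ask about at each transition state are N7-C2, then N4-C6, then how evenly the two change. The two members are about the same in the mean share of their change in bond order that the two forming bonds have made, the share of its change in bond order that N7-C2 has made, the share of its change in bond order that N4-C6 has made and the synchronicity, all at the transition state. As for the place of the saddle point on the path, the transition state is early in both members. For the two ring products, the reaction energy in electronic energy between the separate, relaxed molecules of the two sides at ωB97M-V/def2-TZVP//B3LYP-D3(BJ)/def2-SVP in the gas phase for the methyl member, -29.7 kcal/mol, and that for the methoxymethyl member, -29.9 kcal/mol, are about the same. The barrier in electronic energy above the separated molecules at B3LYP-D3(BJ)/def2-SVP in the gas phase for the methyl member, 10.7 kcal/mol, and that for the methoxymethyl member, 11.2 kcal/mol, are about the same.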